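`COC(=O)C[C:2](=O)[O:1]/[CH:6]=[N:7]/C>>COC(=O)C[C:2](=O)[N:7](C)[CH:6]=[O:1]`

`C/[N:7]=[CH:6]/[O:1][CH:2]=O>>C[N:7]([CH:6]=[O:1])[CH:2]=O`

One class holds both reactions shown: taken from left to right as drawn, either one is a Mumm rearrangement.

The (methoxycarbonyl)methyl member and the hydrogen member share the same four reacting atoms, O1, C2, C6 and N7, and the same surroundings for them: C6 carries one hydrogen, N7 a methyl group and C2 a carbonyl oxygen. On each left-hand side stands one open-chain molecule in which O1 links C6 to C2 and a double bond joins C6 to N7. On each right-hand side stands one open-chain molecule in which N7 carries both C2 and C6 besides its methyl group, and C6 is a formyl carbon with O1 as its carbonyl oxygen. In both reactions the new bond N7-C2 forms and O1-C2 is lost; C6-O1 rises to a double bond and C6-N7 drops to a single bond. The one group that is changed sits on C2, an atom whose bonds change, and it stands there on both sides of each reaction. In the (methoxycarbonyl)methyl member it is a methylene carbon bearing an ester group, and in the hydrogen member a single hydrogen atom. The ester group stands further off, one atom away from C2, and none of the listed bonds lie within it.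

A difference of 1.0 kcal/mol or less is too close to call; above that, the lower reaction energy is the more negative or less positive one; in the solvent model no structure is relaxed again: reactants and products stand as optimised in the gas phase; one definition serves both members: right-hand side less left-hand side, taken between the reactant and the product, each at its lowest located minimum; only the medium changes; the reaction energies stay electronic and at B3LYP-D3(BJ)/def2-SVP. In the gas phase, -20.3 kcal/mol is computed as the reaction energy of the (methoxycarbonyl)methyl member, -23.0 kcal/mol as that of the hydrogen member; the difference comes to 2.7 kcal/mol, and the lower value belongs to the hydrogen member. The (methoxycarbonyl)methyl member's reaction energy in a conductor-like polarizable continuum model of acetonitrile amounts to -20.7 kcal/mol, the hydrogen member's to -24.8 kcal/mol, so that the hydrogen member lies 4.1 kcal/mol lower. The hydrogen member's reaction energy less the (methoxycarbonyl)methyl member's equals the energy of an exchange on paper, in which the hydrogen member's reaction runs forwards and the (methoxycarbonyl)methyl member's backwards. On going from the gas phase to the conductor-like model of acetonitrile the reaction energy of the (methoxycarbonyl)methyl member shifts by -0.4 kcal/mol, the one of the hydrogen member by -1.8 kcal/mol: the difference goes from -2.7 kcal/mol to -4.1 kcal/mol, a change of 1.4 kcal/mol. For this class the count runs over 141 pairs, which draw on 117 reactions: a reaction energy shifts by 0.9 kcal/mol in the median, a difference by 0.7 kcal/mol (sizes only); eight in ten differences change by 1.1 kcal/mol at most; a lower member is named in the gas phase in 100 pairs; in the conductor-like model of acetonitrile that member stays lower in 96, gives way in none, and the call is too close in 4; the pairs counted for the class include this pair. In the case of one more pair from this class, take the difference as it stands in the gas phase and use that value in the conductor-like model of acetonitrile: eight pairs out of ten stay within 1.1 kcal/mol; in 96 of the 100 ranked pairs the lower member stays the same; a difference changes by 0.7 kcal/mol in the median, a reaction energy on its own shifts by 0.9 kcal/mol: more, though not twice as much; agreement between the two settings is counted; the accuracy of the continuum model is a separate matter. Carried over unchanged, this pair's difference would be off by 1.4 kcal/mol, outside the 1.1 kcal/mol allowed; the ranking is the same both times: the hydrogen member lies lower in the gas phase and in the conductor-like model of acetonitrile.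

How often such an estimate holds was counted on some computed cases of the class; for further cases it may hold less often.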